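`C[N+:7]([C-:6](Cl)[CH:2]=[CH2:1])=[CH2:9]>>C[N:7]1[C:6](Cl)=[CH:2][CH2:1][CH2:9]1`

`C[N+:7]([C-:6](c1ccccc1)[CH:2]=[CH2:1])=[CH2:9]>>C[N:7]1[C:6](c2ccccc2)=[CH:2][CH2:1][CH2:9]1`

Read from left to right, both reactions drawn here are of one class: each is a 1,5-electrocyclisation of a C-vinyl azomethine ylide.

In the chloro member and the phenyl member alike, the same chain of five atoms reacts: the methylene end C9 is doubly bonded to N7, N7 is bonded to C6, C6 is bonded to C2, and C2 is doubly bonded to the methylene end C1. A methyl group stands on N7 in both. As drawn, each reactant has a positive formal charge on N7 and a negative formal charge on C6, and is neutral overall. The one new bond is C9-C1, which closes the chain into a ring; no bond is drawn as breaking. In the same step, N7-C9 drops to a single bond, C2-C1 drops to a single bond, and C6-C2 rises to a double bond. The one group that differs stands on C6: a chlorine atom in the chloro member, a phenyl ring in the phenyl member. C6 is an end of C6-C2 and no end of C9-C1; it is next to N7 and C2, each of which is bonded to an end of the new bond. Each product is a neutral five-membered ring holding one nitrogen atom and one carbon-carbon double bond, and the group that differs stays on that double bond.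

Electronic energy and the level B3LYP-D3(BJ)/def2-SVP apply to every barrier here; the energies in both media rest on the geometries optimised in the gas phase; which barrier is the lower is said only for gaps over 1.0 kcal/mol; either member's barrier starts from the reactant at its lowest located minimum. In the gas phase, the chloro member has a barrier of 12.1 kcal/mol and the phenyl member one of 10.5 kcal/mol; the phenyl member's is the lower by 1.6 kcal/mol. In a conductor-like polarizable continuum model of acetonitrile one finds a barrier of 13.7 kcal/mol for the chloro member and of 10.5 kcal/mol for the phenyl member; the gap is 3.2 kcal/mol, and the lower barrier is the phenyl member's. The chloro member's barrier moves by +1.6 kcal/mol from the gas phase to the conductor-like model of acetonitrile, the phenyl member's by 0.0 kcal/mol; with its sign, as the phenyl member's barrier less the chloro member's, the gap reads -1.6 kcal/mol and then -3.2 kcal/mol: a move of 1.6 kcal/mol. Across 141 counted pairs of 99 reactions in this class, the sizes of the moves have these medians: 0.3 kcal/mol for a barrier, 0.3 kcal/mol for a gap; for eight of ten gaps the move is 0.9 kcal/mol or less; 72 of the pairs have a gap that is called in the gas phase: in the conductor-like model of acetonitrile the order is kept in 54 of these, turned round in none and too close to call in 18; this pair is one of those counted. Turning to a further pair of the class, the gap in the conductor-like model of acetonitrile is estimated as the gap in the gas phase, plus or minus 0.9 kcal/mol in eight cases of ten; a barrier by itself moves by 0.3 kcal/mol in the median, no further than a gap (0.3 kcal/mol); these numbers leave aside how near the continuum model comes to the truth. Worked on this pair: a move of 1.6 kcal/mol, beyond the allowance of 0.9 kcal/mol; the phenyl member has the lower barrier in the gas phase and in the conductor-like model of acetonitrile alike: the order holds.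

How often such an estimate holds was counted on some computed cases of the class; for further cases it may hold less often.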